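`CC[C@@H:6]1[CH2:2][C:7](c2ccccc2)=[N:1]1>>CC/[CH:6]=[N:1]\[C:7](c1ccccc1)=[CH2:2]`

`c1ccc([C:7]2=[N:1][C@H:6](C3CC3)[CH2:2]2)cc1>>c1ccc([C:7](/[N:1]=[CH:6]\C2CC2)=[CH2:2])cc1`

Taken from left to right as drawn, each of the two reactions is a four-electron ring opening of a 1-azetine.

The single change between the two structures is the group on C6: an ethyl group in the ethyl member, a cyclopropyl group in the cyclopropyl member. The ethyl member is the reaction drawn first, the cyclopropyl member the one drawn second. On the left-hand side of each reaction stands a four-membered ring of N1, C6, C2 and C7, with a double bond between C7 and N1, a phenyl group on C7 and a methylene unit at C2. On the right-hand side stands an open chain that links C2 to C7, C7 to N1 and N1 to C6, with C2 as a terminal methylene. The ring bond C2-C6 breaks, and the right-hand side has no link between these two atoms. C2-C7 rises to a double bond, N1-C6 rises to a double bond, and C7-N1 drops to a single bond. The varied group sits directly on C6, an atom whose bonds change, on both sides of each reaction. On the left-hand side C6 is a saturated ring carbon bonded to N1, C2, the group and one hydrogen; on the right-hand side it is bonded to N1 by a double bond, to the group and to one hydrogen.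

Neither the kind of energy nor the medium changes: each number is an electronic reaction energy in the gas phase; lower means more negative or less positive, and a lower member is named only where the two differ by more than 1.0 kcal/mol; the four numbers rest on the structures optimised at B3LYP-D3(BJ)/def2-SVP; either member's reaction energy is a difference between the reactant and the product, each at its lowest located minimum: right-hand side less left-hand side.

The ethyl member has a reaction energy of 0.8 kcal/mol at M06-2X/def2-TZVP, the cyclopropyl member one of -2.2 kcal/mol: a difference of 3.0 kcal/mol, and the cyclopropyl member lies lower.

Taken at ωB97M-V/def2-TZVP, the reaction energy is 2.6 kcal/mol in the ethyl member's case and 0.0 kcal/mol in the cyclopropyl member's; the cyclopropyl member's reaction energy is the lower of the two, by 2.6 kcal/mol.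

The difference, the cyclopropyl member's reaction energy less the ethyl member's, is what a formal exchange would cost or give: the cyclopropyl member's reaction forwards together with the ethyl member's backwards.

Putting ωB97M-V/def2-TZVP in place of M06-2X/def2-TZVP shifts the ethyl member's reaction energy by +1.8 kcal/mol and the cyclopropyl member's by +2.2 kcal/mol; the difference reads -3.0 kcal/mol at M06-2X/def2-TZVP and -2.6 kcal/mol at ωB97M-V/def2-TZVP and so changes by 0.4 kcal/mol.

For this class the count runs over 399 pairs, which draw on 336 reactions: a pair's difference changes by a median of 0.2 kcal/mol, against 2.1 kcal/mol for a reaction energy alone, both as sizes; in eight pairs out of ten the change is 0.6 kcal/mol or less; a lower member can be named at M06-2X/def2-TZVP in 296 pairs: at ωB97M-V/def2-TZVP the same member is lower in 273, the other in none, and the call is too close in 23; this pair is one of the pairs counted for the class.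

On a further pair from this class, no correction is applied: the difference at M06-2X/def2-TZVP is taken over at ωB97M-V/def2-TZVP, and eight times out of ten that misses by 0.6 kcal/mol or less; in 273 of the 296 ranked pairs the lower member stays the same; one reaction energy alone shifts by 2.1 kcal/mol in the median, at least double the 0.2 kcal/mol of a difference; the accuracy of either level is not what these counts test.

For this pair the rule is off by 0.4 kcal/mol, a miss within the 0.6 kcal/mol that covers eight pairs in ten; at M06-2X/def2-TZVP as at ωB97M-V/def2-TZVP, the lower reaction energy belongs to the cyclopropyl member.

How often such an estimate holds was counted on some computed cases of the class; for further cases it may hold less often.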